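The bonds to be made and broken are read from the labelled reaction `O=C(c1cccc([C:2]#[N+:1][S-:4])c1)C(F)(F)F.CO[CH:3]=[CH2:9]>>CO[C@H:3]1[C:2](c2cccc(C(=O)C(F)(F)F)c2)=[N:1][S:4][CH2:9]1`. Two bonds have to be made, C2-C3 and S4-C9, and no bond has to be broken outright. Two bonds change their order as drawn: C2-N1, a triple bond in the reactant, drops to a double bond, and C3-C9 drops to a single bond. One reactant is the nitrile sulfide `O=C(c1cccc([C:2]#[N+:1][S-:4])c1)C(F)(F)F`. Its reacting unit is a chain of three atoms, C2, N1 and S4, with a formal positive charge on N1 and a formal negative charge on S4. C2 carries an aryl ring, and this ring bears a trifluoroacetyl group meta to the chain. That group takes part in none of the changes as drawn. The other reactant is the enol ether `[CH2:9]=[CH:3]OC`, whose double bond joins C3, which bears the methoxy group and one hydrogen, to the terminal methylene carbon C9. The two ends of the chain, C2 and S4, meet the two ends of that double bond, so a ring closes. The drawn product `CO[C@@H:3]1[CH2:9][S:4][N:1]=[C:2]1c1cccc(C(=O)C(F)(F)F)c1` pairs C2 with the methoxy-bearing C3 and S4 with the methylene carbon C9. Its ring has five atoms, running C2, N1, S4, C9, C3. N1 stays bonded to S4, C2 keeps its aryl ring, and the product is drawn with no formal charges. C3 is a stereocentre in the product, and no hydrogen changes its place: C3 keeps one and C9 keeps two. How high is the barrier to this ring closure?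

Each number in a solvent rests on single points at the gas-phase geometries, in electronic energy at B3LYP-D3(BJ)/def2-SVP, and is set against the gas phase; the barrier is counted from the complex of the two partners; up to 0.5 kcal/mol counts as about the same. For this step the calculation gives a barrier of 16.4 kcal/mol in the gas phase. With the conductor-like model, acetonitrile raises the barrier by 1.2 kcal/mol; toluene raises it by 0.6 kcal/mol. With SMD, acetonitrile raises the barrier by 1.2 kcal/mol; toluene raises it by 0.7 kcal/mol. Which of the two continuum models is used, the conductor-like one or SMD, moves the barrier by no more than 0.5 kcal/mol for either solvent. By charge is meant the IAO charge. The labelled atoms are C2, N1 and S4 of the chain and C3 and C9 of the enol ether double bond; at them C2-C3 and S4-C9 form, C2-N1 drops to a double bond and C3-C9 drops to a single bond. The labelled atoms bear about as much charge, whatever its sign, at the transition state as at the reactant end of the path. Of every 100 steps computed alike whose labelled atoms bear about as much charge, signs aside, at the transition state, acetonitrile in the conductor-like model lowers the barrier in 46, leaves it about the same in 36 and raises it in 18: this step is one of the 18 with the higher barrier; in SMD acetonitrile raises this step's barrier.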